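The groups around the reacting atoms are the thing to read off this drawing: `CC[C:6](=[O:4])[CH-:3][N+:2]#[C:1]c1ccccc1Cl>>CC[c:6]1[o:4][c:1](-c2ccccc2Cl)[n:2][cH:3]1`. The step drawn here, read from left to right, is a ring closure of a C-acyl nitrile ylide to an oxazole. C1, the carbon at the nitrile end, carries a phenyl ring with a chlorine on the ring carbon next to the point of attachment, and it is triple-bonded to N2, which has the formal positive charge. N2 is joined to C3, a carbon with one hydrogen and the formal negative charge. Beside C3 stands the ketone carbonyl: C6 is double-bonded to O4 and carries an ethyl group. The carbonyl oxygen O4 reaches over to C1, and the new bond C1-O4 forms. In the same step C6-O4 drops to a single bond, C3-C6 rises to a double bond, and C1-N2 goes from a triple to a double bond. The drawn charges on N2 and C3 are gone. The product is a neutral oxazole, a five-membered ring. Its carbons C1, C3 and C6 bear the chlorophenyl group, the hydrogen and the ethyl group. Geometries from B3LYP-D3(BJ)/def2-SVP; on them electronic energies in the gas phase, barriers from the reactant at its lowest located minimum. This step's barrier reads 2.3 kcal/mol at B3LYP/def2-SVP and 1.3 kcal/mol at B3LYP-D3(BJ)/def2-SVP, a move by -1.0 kcal/mol. Of its class 53 steps are computed alike: for them that move has a median of -0.8 kcal/mol, and eight of ten lie between -1.3 kcal/mol and -0.2 kcal/mol: this step lies inside that span. The B3LYP-D3(BJ)/def2-SVP barrier of a next step computed alike is estimated from its B3LYP/def2-SVP barrier by adding the class's median, and 0.6 kcal/mol is the allowance: of the steps counted, eight of ten or more bear that out. By themselves this step's two barriers differ by 1.0 kcal/mol; the sum comes to 1.5 kcal/mol with the median, 0.2 kcal/mol away: within the allowance. None of the 53 steps counted is this step.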